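The question is how high the barrier of the step `CC(=O)[C:7]([C:10](C)=[O:1])=[C:6]=[O:8].[CH:9]#[CH:5]>>CC(=O)[c:7]1[c:10](C)[o:1][cH:9][cH:5][c:6]1=[O:8]` stands, and which numbers can be quoted for that one saddle point.

In the first reactant, C7 bears an acetyl group and is bonded to both C6 and C10. C6 is the central carbon of the ketene unit and is double-bonded to O8. C10 carries a methyl group and is double-bonded to O1. The second reactant is acetylene, and each of its carbons, C9 and C5, carries one hydrogen.

As drawn, from left to right, this step is a [4+2] cycloaddition of an alpha-oxoketene with an alkyne to a 4H-pyran-4-one.

Two bonds form, O1-C9 and C6-C5. The product has a six-membered ring.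

The forecaster reasoned that C6 should be strongly electrophilic. It expected the extra acetyl group on C7 to help by lowering the acceptor orbital of the chain from C6 to O1. The forecaster judged acetylene to be a poor partner, unactivated and weakly polarizable. It concluded that these opposing features would fix the barrier between them. For the reaction energy, the forecaster argued that the ketene double bond and the acetylene triple bond would give way to ordinary sigma bonds and a conjugated ring. It expected a strong driving force from that exchange.

Now to the numbers. Unless something else is named, an energy here is an electronic energy at ωB97M-V/def2-TZVP on geometries from B3LYP-D3(BJ)/def2-SVP in the gas phase, and a barrier is counted from the separated molecules. The calculation gives a barrier in electronic energy above the separated molecules at ωB97M-V/def2-TZVP//B3LYP-D3(BJ)/def2-SVP in the gas phase that comes to 22.5 kcal/mol. The blind forecast of 23.0 kcal/mol for the barrier in electronic energy above the separated molecules at ωB97M-V/def2-TZVP//B3LYP-D3(BJ)/def2-SVP in the gas phase lies 0.5 kcal/mol over the calculated value and counts as a hit.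

This bare electronic energy is only the starting point. Zero-point energy is the vibrational energy that a molecule keeps even at absolute zero. Including this term yields a barrier in electronic energy with zero-point energy above the separated molecules at ωB97M-V/def2-TZVP//B3LYP-D3(BJ)/def2-SVP in the gas phase that comes to 23.9 kcal/mol. Enthalpy comes next, with a barrier in enthalpy above the separated molecules at ωB97M-V/def2-TZVP//B3LYP-D3(BJ)/def2-SVP in the gas phase that comes to 22.8 kcal/mol. The harmonic free energy brings a barrier in free energy (harmonic, 1 atm) above the separated molecules at ωB97M-V/def2-TZVP//B3LYP-D3(BJ)/def2-SVP in the gas phase that comes to 34.5 kcal/mol. Treating the low modes after Grimme leaves a barrier in free energy (low modes after Grimme, 1 atm) above the separated molecules at ωB97M-V/def2-TZVP//B3LYP-D3(BJ)/def2-SVP in the gas phase that comes to 34.6 kcal/mol. The standard state comes last. In the harmonic treatment the step has a barrier in free energy (harmonic, 1 M) above the separated molecules at ωB97M-V/def2-TZVP//B3LYP-D3(BJ)/def2-SVP in the gas phase that comes to 32.6 kcal/mol. With the low modes after Grimme it has a barrier in free energy (low modes after Grimme, 1 M) above the separated molecules at ωB97M-V/def2-TZVP//B3LYP-D3(BJ)/def2-SVP in the gas phase that comes to 32.7 kcal/mol.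

That leaves the question of where the step leads. The step has a -55.0 kcal/mol reaction energy in electronic energy between the separate, relaxed molecules of the two sides at ωB97M-V/def2-TZVP//B3LYP-D3(BJ)/def2-SVP in the gas phase. The blind forecast of -62.0 kcal/mol for the reaction energy in electronic energy between the separate, relaxed molecules of the two sides at ωB97M-V/def2-TZVP//B3LYP-D3(BJ)/def2-SVP in the gas phase lies 7.0 kcal/mol under the calculated value. The path has a -51.2 kcal/mol reaction energy in electronic energy between the minima at the two ends of the path at ωB97M-V/def2-TZVP//B3LYP-D3(BJ)/def2-SVP in the gas phase. The same path also has a -57.6 kcal/mol reaction energy in electronic energy between the minima at the two ends of the path at B3LYP-D3(BJ)/def2-SVP in the gas phase.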